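A: Read the groups off `s1cc([c:3]c1N(C(c1ccccc1)=O)C[CH:6]=[CH2:1])-c1ccccn1>>c1cc(ccc1)C(N1c2scc([c:3]2[CH2:1][CH:6]C1)-c1ccccn1)=O`. C3 is the radical carbon of the thiophene ring. One of its neighbours bears the pyridyl group, and the other bears the amide nitrogen.

B: What does that nitrogen carry?

A: The benzoyl group and the allyl group, and the allyl group holds the alkene carbons C6 and C1.

B: What sits on those two alkene carbons?

A: C1 bears only hydrogens. C6 bears one hydrogen and the methylene group that links it to the nitrogen.

B: Then which bonds change?

A: C1-C3 forms, and C1-C6 becomes single. In the product, the radical carbon is C6.

B: So how do you class it?

A: The change drawn is an attack of an aryl radical on an allyl group that closes a six-membered ring.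

B: At the saddle point, how far apart are C1 and C3, and how long is C1-C6?

A: The transition state shows C1-C3 measuring 2.32 Å in the transition state and a C1-C6 distance of 1.35 Å in the transition structure.

B: And that alkene bond in the two minima on either side?

A: The calculation shows C1-C6 measuring 1.32 Å in the path's first minimum and a C1-C6 distance of 1.49 Å at the end of the path. The closed ring has a C1-C3 length of 1.50 Å at the path's end.

B: What is the barrier, and what energy separates reactant and product?

A: As to energies, the zero is the minimum at the start of the path, with gas-phase free energy (1 atm, 298 K, Grimme's treatment of low modes). OrbMol v2 (a neural network potential) yielded both energies and geometries. The computation shows a barrier that comes to 5.0 kcal/mol. For the whole step there is a reaction energy of -37.4 kcal/mol between the two end minima. One initial conformer lies behind the barrier. The potential approximates ωB97M-V in def2-TZVPD.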